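At the whiteboard we have two bonds to deal with in `F[Si:5](F)(F)[CH2:4]/[CH:1]=[CH:8]/c1ccc(Br)cc1>>F[Si:5](F)(F)[C@H:8](c1ccc(Br)cc1)[CH:1]=[CH2:4]`: Si5-C8 forms and Si5-C4 breaks. As drawn, from left to right, this step is a 1,3-silyl shift of an allylsilane.

Let us read the structures. Si5 carries three fluorines and is attached to C4, the methylene end of the chain. C1 and C8 share the double bond, and C8 bears the bromophenyl ring. On the product side, Si5 is attached to C8, next to that ring. So the chain has to reorganise as well: C4-C1 rises to a double bond and C1-C8 drops to a single bond.

We start from the two ends of the path. The reactant has Si5-C4 measuring 1.85 Å at the reactant end of the path, and the product has Si5-C8 measuring 1.86 Å at the product end of the path. What are these two distances when Si5 is passing from one carbon to the other? The saddle point has lengths of 2.18 Å for Si5-C8 and 2.22 Å for Si5-C4 at the transition state.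

Now we need a measure of bonding, and here the charges are IAO charges and the bond orders are of Wiberg's kind, in the IAO basis, at B3LYP-D3(BJ)/def2-SVP. At the saddle point we find Si5-C8 with a bond order of 0.33 at the transition state and Si5-C4 with a bond order of 0.30. How far has each of them come? In the calculation, Si5-C8 has made 40% of its change in bond order, and Si5-C4 has made 66% of its change in bond order. At the transition state, Si5-C8 is less advanced than Si5-C4. And what about the chain between them? The same structure has C4-C1 with a bond order of 1.32 at the transition state and C1-C8 with a bond order of 1.22.

Where does this point lie between reactant and product? We note that the two forming and breaking bonds have made 53% of their change in bond order on average, and the transition state is central. Does the path break into separate stages? Here, along the path the bonds change in one stage.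

What happens to the charge at the two carbons that exchange Si5? The reactant has a charge of -0.58 e on C4 at the reactant end of the path and a charge of -0.14 e on C8. The saddle point has a charge of -0.44 e on C4 at the transition state and a charge of -0.30 e on C8.

How high is the pass, and where does the step end? For the energies, the setting, unless another is named: electronic energy, ωB97M-V/def2-TZVP//B3LYP-D3(BJ)/def2-SVP, the gas phase; a barrier is measured from the reactant at its lowest located minimum. To reach the saddle point, the system faces a 47.6 kcal/mol barrier in electronic energy above the reactant at its lowest located minimum at ωB97M-V/def2-TZVP//B3LYP-D3(BJ)/def2-SVP in the gas phase. The step closes with a reaction energy of 5.5 kcal/mol in electronic energy between the reactant and the product, each at its lowest located minimum at ωB97M-V/def2-TZVP//B3LYP-D3(BJ)/def2-SVP in the gas phase.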